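`C=N[CH:2]([OH:6])/[CH:3]=[CH:8]/N`

Which bonds are made and broken when the hydroxyl group on C2 ends up on C8, and how is the barrier of that step corrected?

The bond to make is C8-O6 and the bond to break is C2-O6, in the reaction `C=N[CH:2]([OH:6])/[CH:3]=[CH:8]/N>>C=N/[CH:2]=[CH:3]\[CH:8](N)[OH:6]`. The class of this step gathers steps that start from one molecule, drawn from two public data sets and recomputed at one level, in each of which, as here, a carbon-oxygen bond forms, a carbon-oxygen bond breaks, a carbon-carbon single bond becomes a double bond and a carbon-carbon double bond becomes a single bond. For the class it counts which bonds change and which of them share an atom, nothing else in the molecule; no member has more than 10 non-hydrogen atoms.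

The reactant is an open chain. A methylene end is doubly bonded to a nitrogen, and that nitrogen is singly bonded to C2. C2 carries the hydroxyl group with O6, one hydrogen and C3. C3 carries one hydrogen and is doubly bonded to C8, which carries one hydrogen and an amino group. C2 and C8 are the two ends of a three-carbon stretch with C3 at its centre. C8-C3 drops to a single bond, and C2-C3 rises to a double bond. At the saddle point the reacting atoms C2, C3, C8 and O6 form a ring of four atoms. The product is again an open chain: its new double bond joins C2 to C3, and C8 now bears the hydroxyl group and the amino group on one carbon, with one hydrogen beside them.

Both barriers count from the minimum at the reactant end of the path, at B3LYP-D3(BJ)/def2-SVP in the gas phase, with geometries and harmonic frequencies of that level; in this class one molecule passes through the saddle point. Zero-point energy is what a molecule's vibrations keep at absolute zero; a barrier takes in its change from starting point to saddle point. A correction of -2.4 kcal/mol leads from this step's barrier of 60.8 kcal/mol in electronic energy to 58.4 kcal/mol with zero-point energy. The class is counted over 284 steps: their median correction is -2.5 kcal/mol, and four in five of them fall between -3.2 kcal/mol and -1.6 kcal/mol; the step told here lies inside that range. A margin of 0.9 kcal/mol around the electronic barrier less 2.5 kcal/mol took in at least four in five of these steps: keep it for a further step. Here: 60.8 kcal/mol less 2.5 kcal/mol leaves 58.3 kcal/mol, against 58.4 kcal/mol computed: 0.1 kcal/mol apart, inside the margin.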